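What can be read off the drawing before any energy is known? In `CC(=O)[CH:9]=[N+:2]=[N-:4]` the carbon C9 carries an acetyl group and a hydrogen, and is tied through N2 to the terminal nitrogen N4. In `C[C:5](C=O)=[CH2:1]` the carbon C5 carries a methyl group and an aldehyde group, while C1 is a bare methylene end. C9-C5 forms and N4-C1 forms, giving `CC(=O)[C@@H:9]1[N:2]=[N:4][CH2:1][C@:5]1(C)C=O`. The reacting atoms form a ring of five at the transition state.

How high should the climb be? The forecaster reasoned that both partners carry carbonyl groups and that neither orbital pairing would be well matched. It reasoned that the aldehyde polarises the alkene toward attack of carbon at C1, so that joining C9 to C5 would run against that polarisation. The forecaster expected the quaternary centre arising beside the acetyl-bearing carbon to add to the cost. For the reaction energy, trading a pi bond and part of the dipole for two sigma bonds should release energy. The forecaster thought that lost conjugation of the acetyl group and a packed product ring would trim this release.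

Which number is meant by the barrier? A convention has to come first: the level is ωB97M-V/def2-TZVP//B3LYP-D3(BJ)/def2-SVP in the gas phase and the energies are given in electronic energy, unless something else is named; a barrier is counted from the separated molecules. Under it the saddle point stands at a 19.7 kcal/mol barrier in electronic energy above the separated molecules at ωB97M-V/def2-TZVP//B3LYP-D3(BJ)/def2-SVP in the gas phase. On this height, the blind forecast of 22.0 kcal/mol for the barrier in electronic energy above the separated molecules at ωB97M-V/def2-TZVP//B3LYP-D3(BJ)/def2-SVP in the gas phase lies 2.3 kcal/mol over the calculated value. The product side lies at a reaction energy of -26.0 kcal/mol in electronic energy between the separate, relaxed molecules of the two sides at ωB97M-V/def2-TZVP//B3LYP-D3(BJ)/def2-SVP in the gas phase. The blind forecast of -29.0 kcal/mol for the reaction energy in electronic energy between the separate, relaxed molecules of the two sides at ωB97M-V/def2-TZVP//B3LYP-D3(BJ)/def2-SVP in the gas phase lies 3.0 kcal/mol under the calculated value.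

What does the kind of energy do to the same saddle point? With vibrations in the ground state counted, going from electronic energy to electronic energy with zero-point energy at B3LYP-D3(BJ)/def2-SVP in the gas phase raises the barrier, counted from the separated molecules, by 1.4 kcal/mol. Next, going from electronic energy to enthalpy at B3LYP-D3(BJ)/def2-SVP in the gas phase moves the barrier, counted from the separated molecules, by 0.6 kcal/mol, which counts as about the same. The free energy is a different matter, with a 34.5 kcal/mol barrier in free energy (harmonic, 1 atm) above the separated molecules at ωB97M-V/def2-TZVP//B3LYP-D3(BJ)/def2-SVP in the gas phase. Does the handling of soft vibrations matter? That treatment yields a 34.8 kcal/mol barrier in free energy (low modes after Grimme, 1 atm) above the separated molecules at ωB97M-V/def2-TZVP//B3LYP-D3(BJ)/def2-SVP in the gas phase. The standard state of a free energy for dissolved species fixes each species at unit molar concentration in place of unit pressure. On that footing stands a 32.6 kcal/mol barrier in free energy (harmonic, 1 M) above the separated molecules at ωB97M-V/def2-TZVP//B3LYP-D3(BJ)/def2-SVP in the gas phase, and with the soft modes treated a 32.9 kcal/mol barrier in free energy (low modes after Grimme, 1 M) above the separated molecules at ωB97M-V/def2-TZVP//B3LYP-D3(BJ)/def2-SVP in the gas phase.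

What remains is the method itself: with the saddle point and the minima on both sides kept as optimised at B3LYP-D3(BJ)/def2-SVP, the barrier in electronic energy above the separated molecules in the gas phase comes to 15.2 kcal/mol at B3LYP-D3(BJ)/def2-SVP, 19.3 kcal/mol at B3LYP-D3(BJ)/def2-TZVP, 22.1 kcal/mol at ωB97X-D/def2-TZVP and 19.7 kcal/mol at ωB97M-V/def2-TZVP. Against the geometry's own level, set against B3LYP-D3(BJ)/def2-SVP, B3LYP-D3(BJ)/def2-TZVP//B3LYP-D3(BJ)/def2-SVP raises the barrier, counted from the separated molecules, by 4.1 kcal/mol, both in electronic energy in the gas phase. Likewise, set against B3LYP-D3(BJ)/def2-SVP, ωB97X-D/def2-TZVP//B3LYP-D3(BJ)/def2-SVP raises the barrier, counted from the separated molecules, by 6.9 kcal/mol, both in electronic energy in the gas phase.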